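`C[N+:5](=[CH2:3])[CH-:4][C:6](C(=O)C(F)(F)F)=[C:8](C)[CH3:7]`

How far have the two bonds to H7 come at the transition state of this step, and how high is its barrier? The reaction as drawn is `C[N+:5](=[CH2:3])[CH-:4][C:6](C(=O)C(F)(F)F)=[C:8](C)[CH3:7]>>C[N:5]([CH3:3])/[CH:4]=[C:6](/C(=O)C(F)(F)F)[C:8](C)=[CH2:7]`. The step drawn here, read from left to right, is a [1,6] shift of hydrogen from a methyl group, cis to the dipole on the far carbon of the vinyl group, to the methylene end of a vinyl azomethine ylide, giving an N-methyl-1-aminodiene.

H7 starts on C7, a methyl carbon on C8, and ends on C3, the methylene carbon on N5. H7-C7 breaks and H7-C3 forms. In the drawing, C7-C8 rises to a double bond, C6-C4 rises to a double bond, C8-C6 drops to a single bond and N5-C3 drops to a single bond. The carbonyl group with its trifluoromethyl group stands on C6, and C8 and N5 each carry a methyl group.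

Does one of the two bonds to H7 run ahead of the other, and what becomes of the charge on H7 as it moves? The calculation places H7-C7 at 1.12 Å at the reactant end of the path. The saddle point has a single imaginary frequency of 704i cm-1 and lengths of 1.58 Å for H7-C3 and 1.24 Å for H7-C7 at the transition state.

How far has each bond come? By bond order is meant the Wiberg bond order in the IAO basis, by charge the IAO charge, at B3LYP-D3(BJ)/def2-SVP. H7-C3 has covered 27% of the way to its product bond order at the transition state, and H7-C7 has covered 29% of the way to its product bond order. H7-C7 and H7-C3 are about equally far along at the transition state. Along the carbon chain, the saddle point has a bond order of 1.27 for C6-C4 at the transition state and a bond order of 1.36 for C8-C6. For the moving hydrogen, the calculation has 0.14 e on H7 at the reactant end of the path and 0.14 e on H7 at the transition state.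

Where between reactant and product does this point lie? The transition state is early, and the path has a single stage.

How high is the climb, then? Unless something else is named, barriers are counted from the minimum at the reactant end of the path and given in electronic energy, in the gas phase, at ωB97M-V/def2-TZVP//B3LYP-D3(BJ)/def2-SVP. The calculation gives a 4.8 kcal/mol barrier above the minimum at the reactant end of the path, in electronic energy at ωB97M-V/def2-TZVP//B3LYP-D3(BJ)/def2-SVP in the gas phase. The step closes with a -32.8 kcal/mol reaction energy between the minima at the two ends of the path, in electronic energy at ωB97M-V/def2-TZVP//B3LYP-D3(BJ)/def2-SVP in the gas phase.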